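`[CH3:3][OH:5].FC(F)(F)[C:1](C1OCCO1)=[O:6]>>[CH2:3]=[O:5].FC(F)(F)[C@H:1](C1OCCO1)[OH:6]`

`[CH3:3][OH:5].CC(C)(C)[C:1](C(F)(F)F)=[O:6]>>[CH2:3]=[O:5].CC(C)(C)[C@H:1](C(F)(F)F)[OH:6]`

Read from left to right, both reactions drawn here are of one class: each is an uncatalysed transfer of two hydrogens from an alcohol to a carbonyl group.

The 1,3-dioxolan-2-yl member and the tert-butyl member share one alcohol, methanol, and one substituent on the carbonyl carbon C1 of the ketone, a trifluoromethyl group. In each, the methanol carbon C3 carries the hydrogen H3 and the methanol oxygen O5 carries the hydrogen H5. The bonds H3-C3 and O5-H5 break, and the bonds H3-C1 and H5-O6 form. C3-O5 rises to a double bond, and C1-O6 drops to a single bond. The one group that is changed is the remaining substituent on C1. In the 1,3-dioxolan-2-yl member it is a five-membered ring of two oxygens and three carbons, bonded to C1 through the ring carbon between the two oxygens; in the tert-butyl member it is a quaternary carbon bearing three methyl groups. In both, this group sits directly on C1, the atom that gains a bond to H3. The products are formaldehyde, formed from C3 and O5, and a secondary alcohol in which C1 bears the former H3, the hydroxyl group, the trifluoromethyl group and the changed group.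

Gaps of 1.0 kcal/mol or less are left uncalled; every barrier below is an electronic energy in the gas phase; a barrier means, for both members, the height above the separated molecules; the geometries come from B3LYP-D3(BJ)/def2-SVP for both levels.

The 1,3-dioxolan-2-yl member's barrier stands at 22.0 kcal/mol and the tert-butyl member's at 26.4 kcal/mol at M06-2X/def2-TZVP, a gap of 4.4 kcal/mol with the 1,3-dioxolan-2-yl member as the lower.

At ωB97M-V/def2-TZVP, the 1,3-dioxolan-2-yl member has a barrier of 23.6 kcal/mol and the tert-butyl member one of 27.8 kcal/mol, a gap of 4.2 kcal/mol with the 1,3-dioxolan-2-yl member as the lower.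

Set against M06-2X/def2-TZVP, ωB97M-V/def2-TZVP moves the 1,3-dioxolan-2-yl member's barrier by +1.6 kcal/mol and the tert-butyl member's by +1.4 kcal/mol; the tert-butyl member's barrier less the 1,3-dioxolan-2-yl member's makes a gap of +4.4 kcal/mol before the change and of +4.2 kcal/mol after, a move of 0.2 kcal/mol.

For the 271 pairs counted in this class, which 267 reactions make up, by size, the median move is 1.2 kcal/mol for a barrier and 0.2 kcal/mol for a gap, and eight gaps of ten move by 0.3 kcal/mol or less; the order that is called at M06-2X/def2-TZVP, in 144 pairs, stands at ωB97M-V/def2-TZVP in 133, is turned round in none and is too close to call in 11; the class's count takes in this pair too.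

Should a further pair of this class come up, take the gap at M06-2X/def2-TZVP as the estimate of the gap at ωB97M-V/def2-TZVP, usually to within 0.3 kcal/mol; against a gap's 0.2 kcal/mol, a barrier's own median move is 1.2 kcal/mol: twice as much or more; how true either level is lies outside these numbers.

This pair's own move of the gap, 0.2 kcal/mol, lies within the 0.3 kcal/mol that covers eight cases of ten; and the order stands: the lower barrier is the 1,3-dioxolan-2-yl member's at M06-2X/def2-TZVP and at ωB97M-V/def2-TZVP.

How often such an estimate holds was counted on some computed cases of the class; for further cases it may hold less often.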